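Note to self: the ring to watch is the ring of five reacting atoms at the saddle point of `COC(=O)[N:3]=[N+:7]=[N-:8].O=C(C(F)(F)F)[CH:2]=[CH2:4]>>COC(=O)[N:3]1[N:7]=[N:8][C@H:2](C(=O)C(F)(F)F)[CH2:4]1`, namely N3, N7, N8, C2 and C4. The step drawn here, read from left to right, is a 1,3-dipolar cycloaddition of an azide to an alkene.

Reading the drawing: N3 carries the methoxycarbonyl group, C2 carries the trifluoroacetyl group, and C4 is the methylene end of the alkene. Two bonds form, N3-C4 and N8-C2. N3-N7 drops to a single bond, and C4-C2 drops to a single bond. In the product as drawn, the methoxycarbonyl group stays on N3 and the trifluoroacetyl group stays on C2, which is now bonded to N8.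

The saddle point is s-cis: the carbonyl group on C2 has its oxygen on the same side of its bond to C2 as the double bond C4-C2. The saddle point and the minima on both sides were optimised at B3LYP-D3(BJ)/def2-SVP, and each of the other levels below is a single point on those geometries.

Two things to pin down. How high is the barrier at each level? And how far does the number differ from the one at the geometry's own level?

Convention for these notes: unless something else is named, an energy here is an electronic energy at B3LYP-D3(BJ)/def2-SVP in the gas phase and a barrier is counted from the separated molecules. The starting number is a 9.3 kcal/mol barrier in electronic energy above the separated molecules at B3LYP-D3(BJ)/def2-SVP in the gas phase. The first single point gives a 12.9 kcal/mol barrier in electronic energy above the separated molecules at PBE0-D3(BJ)/def2-TZVP//B3LYP-D3(BJ)/def2-SVP in the gas phase. Next comes a 16.3 kcal/mol barrier in electronic energy above the separated molecules at ωB97M-V/def2-TZVP//B3LYP-D3(BJ)/def2-SVP in the gas phase. The third single point brings a 15.3 kcal/mol barrier in electronic energy above the separated molecules at ωB97X-D/6-311+G(d,p)//B3LYP-D3(BJ)/def2-SVP in the gas phase.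

Now the product end of the step, with the levels in the same order. The geometry's own level has a reaction energy that comes to -25.1 kcal/mol in electronic energy between the separate, relaxed molecules of the two sides at B3LYP-D3(BJ)/def2-SVP in the gas phase. The first single point gives a reaction energy that comes to -27.3 kcal/mol in electronic energy between the separate, relaxed molecules of the two sides at PBE0-D3(BJ)/def2-TZVP//B3LYP-D3(BJ)/def2-SVP in the gas phase. Next comes a reaction energy that comes to -26.4 kcal/mol in electronic energy between the separate, relaxed molecules of the two sides at ωB97M-V/def2-TZVP//B3LYP-D3(BJ)/def2-SVP in the gas phase. The third single point brings a reaction energy that comes to -26.7 kcal/mol in electronic energy between the separate, relaxed molecules of the two sides at ωB97X-D/6-311+G(d,p)//B3LYP-D3(BJ)/def2-SVP in the gas phase.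

Back to the barrier, to get each difference from the geometry's own level written down, once more in the same order of levels. For the first single point, in electronic energy in the gas phase, the change from B3LYP-D3(BJ)/def2-SVP to PBE0-D3(BJ)/def2-TZVP//B3LYP-D3(BJ)/def2-SVP raises the barrier, counted from the separated molecules, by 3.6 kcal/mol. For the second, in electronic energy in the gas phase, the change from B3LYP-D3(BJ)/def2-SVP to ωB97M-V/def2-TZVP//B3LYP-D3(BJ)/def2-SVP raises the barrier, counted from the separated molecules, by 7.0 kcal/mol. For the third, in electronic energy in the gas phase, the change from B3LYP-D3(BJ)/def2-SVP to ωB97X-D/6-311+G(d,p)//B3LYP-D3(BJ)/def2-SVP raises the barrier, counted from the separated molecules, by 6.0 kcal/mol.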